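Notes to self on the double hydrogen transfer to propene. What the forecaster could see: the two drawn molecules, the products, the bonds that change, the method and the medium. What it could not see: any energy, any length, any bond order from the calculation.

The whole step, with labels, is `C[CH:7]=[CH2:3].[H]/N=[CH:8]\[NH2:4]>>C[CH2:7][CH3:3].N=[C:8]=[NH:4]`. To fix the names, partner A is `[H]/N=[CH:8]\[NH2:4]`, which bears H8, H4, N4 and C8, and partner B is `[CH2:3]=[CH:7]C`, which bears C3 and C7. Reading the drawing: H8 sits on C8 and H4 sits on N4. C8-H8 breaks and N4-H4 breaks. C7-H8 forms and C3-H4 forms. C7 is the alkene carbon that carries the methyl group, and C3 is the terminal methylene end. The reacting atoms C8, H8, C7, C3, H4 and N4 form a ring of six atoms at the transition state.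

Now the forecast, retold briefly. The forecaster reasoned that both hydrogens cross in one cyclic event. It expected a costly climb, because two strong bonds to hydrogen would have to break at once. The forecaster judged the hydrogen on C8 to be a poor hydride-type donor, and it expected this to push the cost up further. On the geometry, the forecaster pictured H8 as hydride-like and aimed at C7, which it thought to be the electrophilic end of the alkene. It pictured H4 as proton-like and headed for C3, which it thought to be the nucleophilic end. From this the forecaster concluded that the H8 transfer should be the advanced one, so that the new bond at C7 should be short and the new bond at C3 should still be long. The forecaster also expected both hydrogens to sit roughly midway between their old and new partners, and it therefore guessed a central transition state.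

Then the computed geometry, one new bond at a time. The optimised saddle point has C7-H8 measuring 1.40 Å at the transition state. For this distance, the forecast of 1.45 Å for C7-H8 was 0.05 Å too long, which counts as a hit. The other new bond comes out as C3-H4 measuring 1.32 Å. The forecast of 1.60 Å for C3-H4 was 0.28 Å too long. The new bond at C3 is the shorter of the two, so by these lengths the guess that the H8 transfer would be the advanced one does not hold. For my own reference on the two breaking bonds, the same structure shows C8-H8 measuring 1.28 Å and N4-H4 measuring 1.37 Å. The mode that carries the system over the saddle has a single imaginary frequency of 1605i cm-1.

Next the energy. A convention to write down once: energies are given in electronic energy at B3LYP-D3(BJ)/def2-SVP in the gas phase, unless something else is named, and a barrier is counted from the separated molecules. The calculation gives a barrier of 45.9 kcal/mol in electronic energy above the separated molecules at B3LYP-D3(BJ)/def2-SVP in the gas phase. Verdict on the height: the blind forecast of 42.0 kcal/mol for the barrier in electronic energy above the separated molecules at B3LYP-D3(BJ)/def2-SVP in the gas phase was 3.9 kcal/mol too low. Worth keeping beside it is how the cost splits between the two molecules: the electronic distortion energy of partner A at B3LYP-D3(BJ)/def2-SVP in the gas phase, 62.0 kcal/mol, is larger than that of partner B, 16.6 kcal/mol. Against that stands an electronic interaction energy of -32.8 kcal/mol between the two distorted partners at the transition state at B3LYP-D3(BJ)/def2-SVP in the gas phase.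

Finally, where the saddle point lies on the path. Another convention: by bond order is meant the Wiberg bond order in the IAO basis, by charge the IAO charge. Counted this way, on average the four forming and breaking bonds stand at 49% of their change in bond order at the transition state. As to position, the blind forecast that the transition state would be central holds: the saddle point is central. This step's barrier is better taken from ωB97M-V/def2-TZVP, which on the same geometries gives 55.1 kcal/mol.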